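`N[CH:3]([OH:1])[NH:8][CH:5]=O`

Start with the ring of four reacting atoms at the saddle point of this step, C3, O1, C5 and N8, and keep those atoms in view as you read the reaction: `N[CH:3]([OH:1])[NH:8][CH:5]=O>>[H]/[N:8]=[CH:3]\N.O=[CH:5][OH:1]`. The steps classed with this one are steps that start from one molecule, taken from two public data sets and computed anew; they share one pattern of bonds with it: a carbon-oxygen bond forms, a carbon-nitrogen bond breaks, a carbon-oxygen bond breaks and a carbon-nitrogen single bond becomes a double bond. The sorting looks at the changing bonds and at which of them share an atom, at nothing beyond in the molecule; the members hold up to 10 non-hydrogen atoms.

What do you have on the left? One open-chain molecule, in which N8 links the two carbons C3 and C5. C3 carries four neighbours: an amino group, the hydroxyl oxygen O1, a hydrogen and N8. N8 carries a hydrogen of its own and the formyl carbon C5, and C5 bears a hydrogen and a doubly bonded oxygen.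

Which bonds change, then? There are four of them, and each of the four labelled atoms stands in two. C3-O1 breaks and N8-C5 breaks. C5-O1 forms, and C3-N8 rises to a double bond.

What do you get on the right? Two molecules in place of one. The new C5-O1 bond gives formic acid, with O1 as its hydroxyl oxygen. The new double bond gives formamidine, with the amino group on C3 and a hydrogen on N8.

The two barriers told here count from the minimum at the reactant end of the path; in this class one molecule passes through the saddle point; all at B3LYP-D3(BJ)/def2-SVP in the gas phase, the geometries and harmonic frequencies too. To the electronic barrier is added the change in zero-point energy, the energy that a molecule's vibrations keep even at absolute zero. In electronic energy the barrier is 55.2 kcal/mol, with zero-point energy 53.0 kcal/mol: this step's correction comes to -2.2 kcal/mol. 134 of this class's steps give a median correction of -3.2 kcal/mol; their middle four fifths span -4.0 kcal/mol to -2.3 kcal/mol; the step told here lies over that range. To estimate a further step of this class, take 3.2 kcal/mol off its electronic barrier and expect to be within 0.9 kcal/mol, as for at least four in five counted steps. For this step the median correction gives 52.0 kcal/mol, the computed barrier 53.0 kcal/mol: a gap of 1.0 kcal/mol, outside the margin.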